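Let us put the molecule on the board and read it slowly. The anion `N#Cc1cccc([C:7]2([C:5](=[O:2])[N-:9][Cl:3])CCC2)c1` has a four-membered carbon ring and a benzene ring with a cyano group. C7 is the ring atom that links these two rings, and it also bears C5, the carbonyl carbon with O2 on it. Next to C5 we find N9, which carries the formal negative charge and is bonded to Cl3. C7 has four carbon neighbours, and N9 has one carbon and one chlorine.

Now we write both sides of the step: `N#Cc1cccc([C:7]2([C:5](=[O:2])[N-:9][Cl:3])CCC2)c1>>N#Cc1cccc([C:7]2([N:9]=[C:5]=[O:2])CCC2)c1.[Cl-:3]`. Comparing the two sides atom by atom, C7-N9 forms, C7-C5 breaks and N9-Cl3 breaks, and Cl3 leaves as chloride. C5 stays bonded to N9 and to O2, and C5-N9 rises to a double bond; the cyano group and both rings come through as drawn. The step drawn here, read from left to right, is a Hofmann rearrangement of an N-haloamide anion to an isocyanate and a halide ion.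

The height of the climb and the way the three bonds share it stay open on the board, so we turn to the calculation. There, unless something else is named, an energy here is an electronic energy at B3LYP-D3(BJ)/ma-def2-SVP (with p functions on hydrogen) in a conductor-like polarizable continuum model of water and a barrier is counted from the minimum at the reactant end of the path; the geometries were optimised in that medium too. Bond orders are Wiberg bond orders in the IAO basis.

We walk the path from the reactant end. We look at C7-N9, C7-C5 and N9-Cl3, and the calculation finds that at 1% of the stretch of the path in which the bonds change, the electronic energy at B3LYP-D3(BJ)/ma-def2-SVP (with p functions on hydrogen) in a conductor-like polarizable continuum model of water is 4.2 kcal/mol above the minimum at the reactant end of the path, with C7-N9 at 2.38 Å (bond order 0.03), C7-C5 at 1.60 Å (0.84), N9-Cl3 at 1.97 Å (0.83).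

Where does the transition state lie? The transition state is reached at 32% of the stretch of the path in which the bonds change. How far have the three bonds moved at that place? At the transition state the three forming and breaking bonds stand, on average, at 41% of their change in bond order; under 40% counts as early and over 60% as late, so it is central; the per cent of the stretch measures something else, the place on the way. How high is the climb to it? In the calculation the climb comes out as a 13.6 kcal/mol barrier above the minimum at the reactant end of the path, in electronic energy at B3LYP-D3(BJ)/ma-def2-SVP (with p functions on hydrogen) in a conductor-like polarizable continuum model of water. Beside that stands a 22.0 kcal/mol barrier above the minimum at the reactant end of the path, in electronic energy at ωB97M-V/def2-TZVP//B3LYP-D3(BJ)/ma-def2-SVP (with p functions on hydrogen) in a conductor-like polarizable continuum model of water.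

Do C7-C5, N9-Cl3 and C7-N9 change together, or one after the other? Along the path N9-Cl3 changes before C7-N9, and along the path C7-N9 lags behind C7-C5. Where does each of them reach the middle of its change? N9-Cl3 reaches half of its change at 27% of the stretch of the path in which the bonds change, C7-C5 reaches half of its change at 36% of that stretch and C7-N9 reaches half of its change at 57% of that stretch. The path has a single stage.

Then we read the same three labels again, C7-N9, C7-C5 and N9-Cl3, and the calculation has it that at 76% of the stretch of the path in which the bonds change, the electronic energy at B3LYP-D3(BJ)/ma-def2-SVP (with p functions on hydrogen) in a conductor-like polarizable continuum model of water is 18.3 kcal/mol below the minimum at the reactant end of the path, with C7-N9 at 1.69 Å (bond order 0.72), C7-C5 at 2.13 Å (0.09), N9-Cl3 at 2.95 Å (0.01). The point at 76% of that stretch is not the path's end: its energy stands 27.4 kcal/mol above the minimum at the product end of the path. For the step the calculation gives a -45.7 kcal/mol reaction energy between the minima at the two ends of the path, in electronic energy at B3LYP-D3(BJ)/ma-def2-SVP (with p functions on hydrogen) in a conductor-like polarizable continuum model of water. B3LYP-D3(BJ)/ma-def2-SVP puts this step's reaction energy too low: on the same geometries ωB97M-V/def2-TZVP gives -38.4 kcal/mol.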